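The forecaster could see the structures, the bonds that change, the level and the medium. It could see no number of the calculation. The step as drawn is `CC(=O)C[S:6]C.N#Cc1ccc([CH2:9][Br:5])cc1>>CC(=O)C[S@+:6](C)[CH2:9]c1ccc(C#N)cc1.[Br-:5]`.

As drawn, from left to right, this step is a bimolecular alkylation of a sulfide by an alkyl halide to a sulfonium salt.

Partner A is `C[S:6]CC(C)=O`, which bears S6, and partner B is `N#Cc1ccc([CH2:9][Br:5])cc1`, which bears Br5 and C9. S6 stands between a methyl group and a methylene that leads to a ketone carbonyl. C9 is a methylene that carries Br5 and is joined to a benzene ring, and a cyano group sits para to it on that ring. S6-C9 forms and C9-Br5 breaks in the same step. The product side is a cation with its formal positive charge on S6, next to a bromide anion.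

What height of barrier would these structures suggest to somebody with no calculation at hand? The forecaster reasoned that the carbonyl group one carbon removed from sulfur would make S6 somewhat less nucleophilic. It thought the sulfur would still suit a soft benzylic carbon. The forecaster reasoned that the para cyano group would retard the displacement mildly. It expected the aryl ring to help the benzylic carbon all the same. The forecaster argued that the loss of entropy on joining two molecules should add to the barrier in free energy. The forecaster guessed a figure for that barrier from these points.

What shape should the transition state have? The forecaster reasoned from the product length of the sulfur-carbon bond to a length for S6-C9 at the saddle point. It expected C9-Br5 to stretch from a typical length of such a bond, and it guessed a value for that stretch too. The forecaster reasoned that a neutral nucleophile and a departing anion would place the transition state central.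

How many stages does the path have? The path runs in one stage.

How high is the climb? The level is B3LYP-D3(BJ)/ma-def2-SVP (with p functions on hydrogen) in a conductor-like polarizable continuum model of acetonitrile and the energies are given in free energy (low modes after Grimme, 1 atm), unless something else is named; a barrier is counted from the separated molecules; the geometries were optimised in that medium too. The calculation first gives a barrier of 6.6 kcal/mol in electronic energy above the separated molecules at B3LYP-D3(BJ)/ma-def2-SVP (with p functions on hydrogen) in a conductor-like polarizable continuum model of acetonitrile. Next comes a barrier of 20.5 kcal/mol in free energy (low modes after Grimme, 1 atm) above the separated molecules at B3LYP-D3(BJ)/ma-def2-SVP (with p functions on hydrogen) in a conductor-like polarizable continuum model of acetonitrile. The blind forecast of 24.0 kcal/mol for the barrier in free energy (low modes after Grimme, 1 atm) above the separated molecules at B3LYP-D3(BJ)/ma-def2-SVP (with p functions on hydrogen) in a conductor-like polarizable continuum model of acetonitrile lies 3.5 kcal/mol over the calculated value.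

What does the saddle point cost each partner? The electronic distortion energy of partner B at B3LYP-D3(BJ)/ma-def2-SVP (with p functions on hydrogen) in a conductor-like polarizable continuum model of acetonitrile, 18.8 kcal/mol, is larger than that of partner A, 3.0 kcal/mol. The same structure carries an electronic interaction energy of -15.1 kcal/mol between the two distorted partners at the transition state at B3LYP-D3(BJ)/ma-def2-SVP (with p functions on hydrogen) in a conductor-like polarizable continuum model of acetonitrile.

And the two sides of the reaction? The step comes with a reaction energy in free energy (low modes after Grimme, 1 atm) between the separate, relaxed molecules of the two sides at B3LYP-D3(BJ)/ma-def2-SVP (with p functions on hydrogen) in a conductor-like polarizable continuum model of acetonitrile that comes to 0.7 kcal/mol.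

Which pair of frontier orbitals lies closer? The gap from the HOMO of partner A to the LUMO of partner B, 4.2 eV, is smaller than the gap from the HOMO of partner B to the LUMO of partner A, 6.2 eV.

What are the lengths of the two bonds? For the sulfur end, the optimised structures show S6-C9 measuring 1.85 Å at the product end of the path and S6-C9 measuring 2.54 Å at the transition state. The forecast of 2.40 Å for S6-C9 is 0.14 Å shorter than the calculated value and counts as a hit.

For the bromine end, the computed path has C9-Br5 measuring 2.01 Å at the reactant end of the path and C9-Br5 measuring 2.64 Å at the transition state. The forecast of 2.42 Å for C9-Br5 is 0.22 Å shorter than the calculated value.

Where does the charge go? Charges are IAO charges and bond orders are Wiberg bond orders in the IAO basis. At sulfur the calculation sets 0.05 e on S6 at the reactant end of the path beside 0.29 e on S6 at the transition state. At the carbon there stand -0.25 e on C9 at the reactant end of the path and -0.14 e on C9 at the transition state. At bromine there stand -0.13 e on Br5 at the reactant end of the path and -0.67 e on Br5 at the transition state. Partner A has given up 0.33 e of charge at the transition state, and partner B has taken up 0.33 e of charge at the transition state.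

How far have the two bonds come? The saddle point has a bond order of 0.35 for S6-C9 at the transition state and a bond order of 0.36 for C9-Br5. S6-C9 stands at 37% of its change in bond order, and C9-Br5 stands at 63% of its change in bond order. At the transition state, C9-Br5 is further along than S6-C9. The two forming and breaking bonds have made 50% of their change in bond order on average at the transition state. The blind forecast that the transition state would be central holds: the transition state is central. On the same geometries the more reliable ωB97M-V/def2-TZVP gives this step an electronic barrier of 16.4 kcal/mol.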